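The bonds to make and to break, called by their atom labels, can be read off this reaction: `C[CH:1]=[O:2].C/[CH:5]=[C:9](/C)N>>C[CH:1]1[O:2][C:9](C)(N)[CH:5]1C`. A class here gathers steps in which the same bonds change; in this step a carbon-carbon bond forms, a carbon-oxygen bond forms, a carbon-carbon double bond becomes a single bond and a carbon-oxygen double bond becomes a single bond; its fellow members are steps that start from two molecules, from a public data set, recomputed here. Of a structure only the changing bonds, and which of them have an atom in common, decide on membership; 10 non-hydrogen atoms is the largest member's size. C5-C1 forms between the two molecules, and C9-O2 forms between them as well. C9-C5 drops to a single bond, and C1-O2 drops to a single bond. One molecule is acetaldehyde: C1 is its carbonyl carbon, carrying a methyl group and one hydrogen, and O2 is its carbonyl oxygen, bonded to C1 alone. The other molecule is an enamine with a free amino group. C5 is the end of its double bond that carries a methyl group and one hydrogen, while C9 carries a methyl group and the amino group. As drawn, the two methyl groups of the enamine stand on opposite sides of that double bond. At the saddle point, C1, O2, C9 and C5 form a ring of four atoms. New in the product is an oxetane, a four-membered ring. O2 now bears two carbons, and C9 now bears both oxygen and nitrogen. Barriers from the separated molecules, in electronic energy, in the gas phase, on geometries optimised at B3LYP-D3(BJ)/def2-SVP. This step's barrier reads 28.0 kcal/mol at M06-2X/def2-TZVP and 26.3 kcal/mol at ωB97M-V/def2-TZVP, a move by -1.7 kcal/mol. The class's own record, 193 steps computed alike: a median move of -1.5 kcal/mol, eight of ten from -2.3 kcal/mol to -0.9 kcal/mol: this step lies inside that span. The barrier at ωB97M-V/def2-TZVP of a next step computed alike is estimated by its barrier at M06-2X/def2-TZVP with the class's median added, give or take 0.8 kcal/mol: of the steps counted, eight of ten or more bear that out. This step's own two misses: 1.7 kcal/mol with nothing added, 0.2 kcal/mol with the median added (26.5 kcal/mol against 26.3 kcal/mol); the second is within the allowance. This step belongs to the 193 steps counted.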